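`O=[C:6]=[CH:5]Br.N#Cc1cccc([CH:3]=[O:1])c1>>N#Cc1cccc([C@@H:3]2[C@@H:5](Br)[C:6](=O)[O:1]2)c1`

`O=[C:6]=[CH:5]F.N#Cc1cccc([CH:3]=[O:1])c1>>N#Cc1cccc([C@@H:3]2[C@@H:5](F)[C:6](=O)[O:1]2)c1`

The pair shown is made of two reactions of a single class: from left to right as drawn, a [2+2] cycloaddition of a ketene with a carbonyl compound to a beta-lactone each time.

The bromo member and the fluoro member start from the same aldehyde: a benzene ring carrying a cyano group and the aldehyde carbon C3, which bears one hydrogen and is double-bonded to O1. The partner on the left-hand side of each reaction is a ketene, in which C6 is double-bonded to its own oxygen and to C5, and C5 bears one hydrogen. On the right-hand side of each reaction stands a single molecule, the beta-lactone. Its four-membered ring holds three carbons and one oxygen, and one of those carbons is a carbonyl carbon. Two bonds form, the same in both reactions: C5-C3 and C6-O1. Each of two double bonds gives up one bond: C5-C6 drops to a single bond, and C3-O1 drops to a single bond. The one group that is changed is the halogen: the bromo member has bromine and the fluoro member has fluorine. On each side the halogen stands directly on C5, an atom whose bonds change. On the left-hand side C5 is the ketene carbon double-bonded to C6; on the right-hand side it is the ring carbon bonded to C3 and C6.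

The reaction energies compared are electronic ones, from the single level B3LYP-D3(BJ)/def2-SVP; two reaction energies within 1.0 kcal/mol of each other are too close to call; otherwise the more negative one is named as the lower; in the solvent model no structure is relaxed again: reactants and products stand as optimised in the gas phase; one definition serves both members: right-hand side less left-hand side, taken between the separate, relaxed molecules of the two sides.

For the reaction energy in the gas phase the calculation returns -31.7 kcal/mol for the bromo member and -39.6 kcal/mol for the fluoro member: a difference of 7.9 kcal/mol, and the fluoro member lies lower.

In a conductor-like polarizable continuum model of acetonitrile the reaction energy of the bromo member is -32.2 kcal/mol and that of the fluoro member -40.1 kcal/mol; the two differ by 7.9 kcal/mol, with the fluoro member the lower.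

The difference, the fluoro member's reaction energy less the bromo member's, is what a formal exchange would cost or give: the fluoro member's reaction forwards together with the bromo member's backwards.

As the medium changes, the bromo member's reaction energy shifts by -0.5 kcal/mol, the fluoro member's by -0.5 kcal/mol: the difference stays at -7.9 kcal/mol, the same to the tenth.

In this class, where 461 pairs of 357 reactions are counted, a pair's difference changes by a median of 0.3 kcal/mol, against 0.5 kcal/mol for a reaction energy alone, both as sizes; in eight pairs out of ten the change is 0.8 kcal/mol or less; of 393 pairs with a lower member in the gas phase, that member is still the lower in the conductor-like model of acetonitrile in 383, the other one in none, and the call is too close in 10; that count includes this pair.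

On a further pair from this class, estimate the difference in the conductor-like model of acetonitrile by the one in the gas phase; eight times out of ten the two lie within 0.8 kcal/mol; the ranking is kept in 383 of 393 ranked pairs; for a single reaction energy the median shift is 0.5 kcal/mol, above the difference's 0.3 kcal/mol yet under two times that; what is measured is the change of medium, not the error of the continuum model.

In this pair the difference is the same to the tenth at both settings, within the rule's 0.8 kcal/mol; and the fluoro member keeps the lower reaction energy from the gas phase to the conductor-like model of acetonitrile.

How often such an estimate holds was counted on some computed cases of the class; for further cases it may hold less often.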